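`CC(=O)OC[C@H:1](C(C)C)[C:3](=O)[N:4]=[N+:5]=[N-:8]`

Student: Which bonds does this step have to make and break, and what becomes of the three nitrogen atoms?

Tutor: Take the bonds by their labels. C1-N4 forms, and C1-C3 and N4-N5 break: one new bond, two lost. The reaction as drawn is `CC(=O)OC[C@H:1](C(C)C)[C:3](=O)[N:4]=[N+:5]=[N-:8]>>CC(=O)OC[C@H:1](C(C)C)[N:4]=[C:3]=O.[N:5]#[N:8]`. The step drawn here, read from left to right, is a Curtius rearrangement.

Let us read the left side with care. C1 is a carbon with one hydrogen, and it carries three carbon groups: the isopropyl group, the methylene that leads to the acetate ester, and the carbonyl carbon C3. C3 holds a double bond to oxygen and a single bond to N4. N4 starts a chain of three nitrogens, N4, N5 and N8, with a positive formal charge on N5 and a negative one on N8.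

Now the right side. C1 keeps its hydrogen, its isopropyl group and the arm bearing the ester, and it is bonded to N4 in place of C3. N4 now stands between C1 and C3, and C3-N4 rises to a double bond. C3 therefore has a double bond on each side, one to N4 and one to oxygen: this is an isocyanate group. N5 and N8 leave as one molecule of dinitrogen, joined by a triple bond. That answers your second question: N4 stays in the organic product, and N5 and N8 go.

That is what the drawing settles. How the path runs is a matter for the calculation. Energies are given in electronic energy at B3LYP-D3(BJ)/def2-SVP in the gas phase, unless something else is named, and a barrier is counted from the minimum at the reactant end of the path. The charges are IAO charges and the bond orders are of Wiberg's kind, in the IAO basis.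

Where does the transition state lie? The transition state lies at 24% of the stretch of the path in which the bonds change. The bonds to look at there are C1-N4, C1-C3 and N4-N5. 24% into the stretch of the path in which the bonds change, the electronic energy at B3LYP-D3(BJ)/def2-SVP in the gas phase stands at 33.9 kcal/mol above the minimum at the reactant end of the path; C1-N4 is 2.19 Å long (bond order 0.16), C1-C3 is 1.60 Å long (0.76), N4-N5 is 1.80 Å long (0.48).

How high is that climb? The climb comes out as a 33.9 kcal/mol barrier in electronic energy above the minimum at the reactant end of the path at B3LYP-D3(BJ)/def2-SVP in the gas phase. Beside it stands a 25.9 kcal/mol barrier in electronic energy above the minimum at the reactant end of the path at ωB97M-V/def2-TZVP//B3LYP-D3(BJ)/def2-SVP in the gas phase.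

How far have the three bonds come at that saddle point? The three forming and breaking bonds have made 34% of their change in bond order at the transition state, on average: by that measure (under 40% early, over 60% late) it is early; where it lies on the way, in per cent of the stretch, is another measure.

Do the bonds change together or one after the other? Along the path N4-N5 changes before C1-N4, and along the path C1-C3 lags behind N4-N5. The path has a single stage.

The bonds to watch next are N4-N5 and C1-N4, with C1-C3 beside them. 50% into the stretch of the path in which the bonds change, the electronic energy at B3LYP-D3(BJ)/def2-SVP in the gas phase stands at 19.7 kcal/mol above the minimum at the reactant end of the path; C1-N4 is 1.97 Å long (bond order 0.45), C1-C3 is 1.78 Å long (0.42), N4-N5 is 2.21 Å long (0.07). The point at 50% of that stretch is not the path's end: its energy stands 69.3 kcal/mol above the minimum at the product end of the path. The step as a whole comes to a -49.6 kcal/mol reaction energy in electronic energy between the minima at the two ends of the path at B3LYP-D3(BJ)/def2-SVP in the gas phase. This step's reaction energy is better taken from ωB97M-V/def2-TZVP, which on the same geometries gives -57.2 kcal/mol.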